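`Fc1c(F)c(F)c([N:5]=[N+:2]=[N-:6])c(F)c1F.O=C[CH:1]=[CH2:8]`

Five atoms make up the ring in which the bonds change: N5, N2 and N6 of the azide, and C1 and C8 of the alkene. The reaction as drawn is `Fc1c(F)c(F)c([N:5]=[N+:2]=[N-:6])c(F)c1F.O=C[CH:1]=[CH2:8]>>O=C[C@H:1]1[N:6]=[N:2][N:5](c2c(F)c(F)c(F)c(F)c2F)[CH2:8]1`. The step drawn here, read from left to right, is a 1,3-dipolar cycloaddition of an azide to an alkene. On the left, the azide chain runs N5, N2, N6, and N5 carries the pentafluorophenyl group, so N6 is the terminal nitrogen of the chain. The alkene is a three-carbon aldehyde: C8 is its methylene end, and C1 is the carbon that bears the formyl group. The drawn product is a five-membered ring of three nitrogens and two carbons. Two bonds form: N5-C8 joins the aryl-bearing nitrogen to the methylene end, and N6-C1 joins the terminal nitrogen to the formyl-bearing carbon. In the product, C1 is bonded to N6, C8, the formyl carbon and one hydrogen, and N5 is bonded to N2, C8 and the aryl ring. C8-C1 drops to a single bond, and N5-N2 drops to a single bond as well, while N6-N2 is drawn double on both sides.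

The charges are IAO charges and the bond orders are of Wiberg's kind, in the IAO basis. What follows is electronic energy at B3LYP-D3(BJ)/def2-SVP in the gas phase, with each barrier counted from the complex of the two partners, wherever nothing else is named. The path runs in one stage. Looking at the pairs N5 and C8, and N6 and C1, at 1% of the stretch of the path in which the bonds change, the electronic energy at B3LYP-D3(BJ)/def2-SVP in the gas phase is 7.7 kcal/mol above the complex of the two partners, with N5-C8 at 2.50 Å (bond order 0.07), N6-C1 at 2.75 Å (0.04).

Where does the transition state lie? The transition state is reached at 46% of the stretch of the path in which the bonds change. The transition state is s-cis, with the oxygen of the carbonyl group on C1 on the same side of its bond to C1 as the double bond C8-C1. How high is the barrier? The climb comes out as a barrier of 16.6 kcal/mol in electronic energy above the complex of the two partners at B3LYP-D3(BJ)/def2-SVP in the gas phase, beside a barrier of 20.1 kcal/mol in electronic energy above the complex of the two partners at ωB97M-V/def2-TZVP//B3LYP-D3(BJ)/def2-SVP in the gas phase. Is this transition state early or late? Early or late is judged here by the bond orders: on average the two forming bonds have come 36% of their way at the transition state (early under 40%, late over 60%), which makes it early; the place on the way, in per cent of the stretch, is a second measure. Turning to N5, C8, N6 and C1, at 46% of the stretch of the path in which the bonds change, the electronic energy at B3LYP-D3(BJ)/def2-SVP in the gas phase is 16.6 kcal/mol above the complex of the two partners, with N5-C8 at 2.04 Å (bond order 0.38), N6-C1 at 2.24 Å (0.31). At 46% of that stretch the path is not yet at its end: the energy there lies 33.4 kcal/mol above the minimum at the product end of the path. The step as a whole has a -16.8 kcal/mol reaction energy in electronic energy between the minima at the two ends of the path at B3LYP-D3(BJ)/def2-SVP in the gas phase.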